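How high is the barrier for `[CH2:8]=[N+:9]=[N-:5].COC(=O)[CH:2]=[C:3](C)C>>COC(=O)[C@@H:2]1[CH2:8][N:9]=[N:5][C:3]1(C)C`?

Begin with the ring of atoms in which the bonds change: at the saddle point the reacting atoms form a ring of five atoms, running C8, N9, N5, C3, C2 and back to C8. Three of these atoms come from `[CH2:8]=[N+:9]=[N-:5]`, a chain with C8 at one end, N9 in the middle and N5 at the other end. As drawn, N9 carries a formal positive charge and N5 a formal negative charge, and C8 is a methylene end with two hydrogens. The other two atoms come from `COC(=O)[CH:2]=[C:3](C)C`, whose carbon-carbon double bond joins C2 to C3. C2 carries the ester group and one hydrogen, and C3 carries two methyl groups.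

Now read across the arrow to `COC(=O)[C@@H:2]1[CH2:8][N:9]=[N:5][C:3]1(C)C`. The two ends of the chain have each found an end of the double bond: C8 is bonded to C2, and N5 is bonded to C3. C8-C2 forms and N5-C3 forms in the same step. C8-N9 drops to a single bond, and C2-C3 drops to a single bond. N9-N5 is drawn as a double bond on both sides of the arrow. The product is drawn with no formal charges, and its ring runs through C2, C8, N9, N5 and C3. C2 now holds four different groups: the hydrogen, the ester group, C8 and C3. In the transition state of this step the ester's carbonyl group is s-cis to the reacting C2-C3 double bond.

So how high is this saddle point?

Each number in a solvent rests on single points at the gas-phase geometries, in electronic energy at B3LYP-D3(BJ)/def2-SVP, and is set against the gas phase; the barrier is counted from the complex of the two partners; up to 0.5 kcal/mol counts as about the same. This step has a barrier of 19.7 kcal/mol in the gas phase in the calculation. C2 keeps its ester group and C3 its two methyl groups through this step. With the conductor-like model, acetonitrile lowers the barrier by 1.0 kcal/mol; toluene lowers it by 0.5 kcal/mol: the second counts as about the same as in the gas phase. With SMD, acetonitrile lowers the barrier by 1.6 kcal/mol; toluene lowers it by 1.0 kcal/mol. C8 keeps its two hydrogens and stands in the product ring between C2 and N9. For acetonitrile SMD leaves the barrier 0.6 kcal/mol below the conductor-like model's, the larger of the two gaps between the models. In the product N9 and N5 are neighbours, joined by a double bond. The charges are IAO charges. The labelled atoms are C8, N9 and N5 of the three-atom chain and C2 and C3 of the carbon-carbon double bond; at them C8-C2 and N5-C3 are the new bonds, C8-N9 drops to a single bond and C2-C3 drops to a single bond. At the transition state the labelled atoms bear 0.42 e less charge, signs aside, than at the reactant end of the path. Take 100 steps computed alike whose labelled atoms bear over 0.10 e less charge, signs aside, at the transition state: acetonitrile in the conductor-like model lowers the barrier in 31 of them, leaves it about the same in 35 and raises it in 34; this step is among the 31 with the lower barrier; in SMD acetonitrile lowers this step's barrier.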